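The reactant is an open chain in which a methylene group links the carbon of an N-methyl imine, which also bears a methyl group, to an alkene carbon bearing an amino group; the other alkene carbon carries a hydroxyl group. The labelled reaction is `C/N=[C:1](/C)[CH2:8]/[C:7](N)=[CH:2]\O>>C/N=[C:1](/C)[CH:2](O)[C:7](N)=[CH2:8]`. The imine carbon passes from one end of the three-carbon unit to the other: C1-C2 forms and C8-C1 breaks, and the reacting atoms make a ring of four atoms at the transition state.

In the order reactant end of the path, transition state, product end, the bonds that change have these Wiberg orders (IAO basis, at B3LYP-D3(BJ)/def2-SVP): C1-C2 0.01, 0.34, 0.94; C8-C1 0.98, 0.36, 0.02; C8-C7 1.00, 1.23, 1.81; C7-C2 1.74, 1.18, 0.97. C8-C1 is the bond from the methylene carbon to the imine carbon, and C1-C2 joins that imine carbon to the hydroxyl-bearing carbon; in the calculation, at the transition state C8-C1, which breaks, has gone through 64% of its change in bond order, the most among the bonds that form or break, and C1-C2, which forms, through 35%, the least.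

Atom by atom, the IAO charge, at B3LYP-D3(BJ)/def2-SVP, in e at the reactant end of the path, the transition state, the product end: C1 0.19, 0.22, 0.14; C8 -0.28, -0.44, -0.39; C7 0.09, 0.20, 0.12; C2 -0.05, -0.10, 0.06. C8 is the methylene carbon of the reactant and the terminal alkene carbon of the product; among the labelled atoms C8 has become more negative by 0.16 e on the way to the transition state, more than any other. C7 is the amino-bearing carbon, which stands between C8 and C2 in both drawn structures; among the labelled atoms C7 has become more positive by 0.11 e on the way to the transition state, more than any other. Signs left aside, there is more charge on the labelled atoms at the transition state than at the reactant end of the path or at the product end. Reactant end of the path, transition state, product end: in that order, the sum of the Wiberg orders of the changing bonds that end at one atom: C8 (C8-C1 and C8-C7): 1.98, 1.59, 1.83, the transition state's the lowest of the three; C7 (C8-C7 and C7-C2): 2.74, 2.41, 2.78, the transition state's the lowest of the three. For this migration of the imine carbon across the chain the calculation gives a 77.7 kcal/mol barrier in electronic energy above the minimum at the reactant end of the path at ωB97M-V/def2-TZVP//B3LYP-D3(BJ)/def2-SVP in the gas phase.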